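Let us start with what is on the board. We have `CC(C)(C)[CH:5]1[CH2:2][C:8](=O)[CH2:1]1`, a four-membered ring ketone. The tert-butyl group sits on C5, along with one hydrogen. The carbonyl oxygen sits on C8. C5 and C8 are each bonded to both methylene carbons, C1 and C2. Two bonds break: C2-C5 and C1-C8. C2-C8 rises to a double bond, and C5-C1 rises to a double bond. C5 and C1 leave as `C=CC(C)(C)C`, while C8 and C2 leave as `C=C=O`, which keeps the carbonyl oxygen.

The step drawn here, read from left to right, is a [2+2] cycloreversion of a cyclobutanone to a ketene and an alkene.

What should these groups do to the climb? The forecaster reasoned that the tert-butyl group on C5 should stabilise radical or cationic character developing there. The forecaster thought that the carbonyl oxygen could carry negative charge on the side of C8 and C2. It reasoned that the barrier should come in somewhat below that of an unsubstituted four-membered ring ketone. It argued that the need to break two carbon-carbon bonds would still weigh on the climb.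

What about the balance between the two sides of the arrow? The forecaster expected that opening the ring would give back energy. It judged that this gain would fall short of the cost of trading two carbon-carbon single bonds for the double bonds of the alkene and the ketene. It thought that ketene would be a high-energy cumulene, and it concluded that the products should lie above the reactant.

Now we need a convention for the energies. The level is ωB97M-V/def2-TZVP//B3LYP-D3(BJ)/def2-SVP in the gas phase and the energies are given in electronic energy, unless something else is named; a barrier is counted from the reactant at its lowest located minimum.

How high is the climb, then? For the ring opening to the saddle point, the calculation finds a barrier in electronic energy above the reactant at its lowest located minimum at ωB97M-V/def2-TZVP//B3LYP-D3(BJ)/def2-SVP in the gas phase that comes to 55.3 kcal/mol. The blind forecast of 55.0 kcal/mol for the barrier in electronic energy above the reactant at its lowest located minimum at ωB97M-V/def2-TZVP//B3LYP-D3(BJ)/def2-SVP in the gas phase lies 0.3 kcal/mol under the calculated value and counts as a hit. The right-hand side of the arrow brings a reaction energy in electronic energy between the separate, relaxed molecules of the two sides at ωB97M-V/def2-TZVP//B3LYP-D3(BJ)/def2-SVP in the gas phase that comes to 26.6 kcal/mol. On that balance, the blind forecast of 29.0 kcal/mol for the reaction energy in electronic energy between the separate, relaxed molecules of the two sides at ωB97M-V/def2-TZVP//B3LYP-D3(BJ)/def2-SVP in the gas phase lies 2.4 kcal/mol over the calculated value.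

From where do we count the climb? The path from the saddle point ends on the reactant side in a minimum, and this is a starting point of its own. From there we write down a barrier in electronic energy above the minimum at the reactant end of the path at ωB97M-V/def2-TZVP//B3LYP-D3(BJ)/def2-SVP in the gas phase that comes to 55.3 kcal/mol.

Now we keep the geometries and change the level. On the geometries optimised at B3LYP-D3(BJ)/def2-SVP, the saddle point's and those of the minima on both sides, the barrier in electronic energy above the reactant at its lowest located minimum in the gas phase comes to 50.4 kcal/mol at B3LYP-D3(BJ)/def2-SVP, 55.8 kcal/mol at ωB97X-D/6-311+G(d,p), 59.8 kcal/mol at ωB97X-D/def2-SVP and 55.3 kcal/mol at ωB97M-V/def2-TZVP. We can also state two of these as shifts. In electronic energy in the gas phase, the change from B3LYP-D3(BJ)/def2-SVP to ωB97X-D/6-311+G(d,p)//B3LYP-D3(BJ)/def2-SVP raises the barrier, counted from the reactant at its lowest located minimum, by 5.5 kcal/mol. Next to it on the board, in electronic energy in the gas phase, the change from B3LYP-D3(BJ)/def2-SVP to ωB97X-D/def2-SVP//B3LYP-D3(BJ)/def2-SVP raises the barrier, counted from the reactant at its lowest located minimum, by 9.5 kcal/mol.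

Last we add the continuum models. Going from the gas phase to a conductor-like polarizable continuum model of acetonitrile at B3LYP-D3(BJ)/def2-SVP, in electronic energy, lowers the barrier, counted from the reactant at its lowest located minimum, by 3.1 kcal/mol. Next, going from the gas phase to the SMD (solvation model based on density) continuum model of acetonitrile at B3LYP-D3(BJ)/def2-SVP, in electronic energy, lowers the barrier, counted from the reactant at its lowest located minimum, by 2.3 kcal/mol. Then the other medium: going from the gas phase to a conductor-like polarizable continuum model of toluene at B3LYP-D3(BJ)/def2-SVP, in electronic energy, lowers the barrier, counted from the reactant at its lowest located minimum, by 1.6 kcal/mol. And finally, going from the gas phase to the SMD (solvation model based on density) continuum model of toluene at B3LYP-D3(BJ)/def2-SVP, in electronic energy, moves the barrier, counted from the reactant at its lowest located minimum, by 0.5 kcal/mol, which counts as about the same.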